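Student: How close can somebody come to this ring closure who has only the drawn structures and no computed number?

Begin with what the forecaster could see, and what not. It had the reaction as drawn, `CC(N[CH:4](C)C)[C:2](O)=[O:3]>>CC1N[C:4](C)(C)[C:2]1(O)[OH:3]`, the list of bonds that change, the level and the medium. It had no energy, no length and no bond order from the calculation.

The drawing itself says this much. In the reactant `C[CH:4](C)NC(C)[C:2](=[O:3])O`, C4 bears two methyl groups, the nitrogen and H4, while C2 is the carboxyl carbon and O3 its doubly bonded oxygen. In the product `CC1N[C:4](C)(C)[C:2]1(O)[OH:3]`, C4-C2 forms and closes a ring of four atoms that holds the nitrogen. O3-H4 forms as well, and C4-H4 breaks. C2-O3 drops to a single bond, so C2 bears two hydroxyl groups in the product. The reacting atoms C4, H4, O3 and C2 make a ring of four at the saddle point.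

Now the reasoning. The forecaster pictured a hydrogen shift in a tight ring of four atoms, coupled to the building of a small ring. It reasoned that both features should push the barrier up. The forecaster thought that the nitrogen and the two methyl groups at C4 would ease the loss of H4, but it judged that this help would count for little against the rest. The forecaster judged the product to be clearly above the reactant in energy, so it expected a late transition state. On the lengths, it expected the carbon-carbon contact to be closer than a nonbonded one but not near a finished single bond. It expected the hydrogen to stand closer to oxygen than to carbon.

Then the calculation. For the geometry of the saddle point it gives 2.06 Å for C4-C2 and 1.23 Å for O3-H4 and 1.52 Å for C4-H4 at the transition state. A word on terms: by bond order is meant the Wiberg bond order in the IAO basis, by charge the IAO charge, at B3LYP-D3(BJ)/def2-SVP on the data set's geometries. On how much each bond has changed there: C4-C2 stands at 41% of its change in bond order at the transition state, and O3-H4 stands at 42% of its change in bond order. For the breaking bond, C4-H4 stands at 74% of its change in bond order. Over all three, the three forming and breaking bonds have made 52% of their change in bond order on average. The carbonyl bond shows a bond order of 1.15 for C2-O3.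

For the energies a convention is needed: what follows is electronic energy at B3LYP-D3/TZVP in the gas phase wherever nothing else is named, with each barrier counted from the reactant as the data set optimised it on its own. Bond orders and charges are ours, at B3LYP-D3(BJ)/def2-SVP on the geometries of the RGD1 data set; the energies are that set's own, at B3LYP-D3/TZVP; the set assigned the saddle point to this reaction with a trained classifier, and it reports no path followed from it at a DFT level. The calculation gives a 92.6 kcal/mol barrier in electronic energy at B3LYP-D3/TZVP in the gas phase (above the reactant as the data set optimised it on its own). Between the two sides it gives a 28.1 kcal/mol reaction energy in electronic energy at B3LYP-D3/TZVP in the gas phase (between the molecules of the two sides, each as the data set optimised it on its own). For the back reaction it gives a 64.5 kcal/mol reverse barrier in electronic energy at B3LYP-D3/TZVP in the gas phase (above the product as the data set optimised it on its own).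

Now item by item. On the new carbon-carbon bond: the blind forecast of 2.10 Å for C4-C2 at the transition state is 0.04 Å longer than the calculated value and counts as a hit. On the new bond to hydrogen: the forecast of 1.30 Å for O3-H4 is 0.07 Å longer than the calculated value and counts as a hit. On the look of the saddle point: the blind forecast that the transition state would be late does not hold: this is a central transition state. On the height: the blind forecast of 65.0 kcal/mol for the barrier in electronic energy at B3LYP-D3/TZVP in the gas phase (above the reactant as the data set optimised it on its own) lies 27.6 kcal/mol under the calculated value.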